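`C/[CH:3]=[CH:1]/[CH2:5][O:9]/[CH:6]=[CH:2]/F`

Six atoms make up the ring in which everything happens: C3, C1, C5, O9, C6 and C2, taken in the order in which they are joined in the open chain `C/[CH:3]=[CH:1]/[CH2:5][O:9]/[CH:6]=[CH:2]/F`. In the reactant this is a chain and no ring: C3 and C2 are its two ends and have no bond to each other. C3 carries the methyl group and C2 carries the fluorine. At the transition state the reacting atoms form a ring of six atoms, in a chair shape.

What must change to reach `C[C@H:3]([CH:1]=[CH2:5])[C@H:2](F)[CH:6]=[O:9]`? The drawn structures tell it bond by bond. C2-C3 forms. O9-C5 breaks. C6-O9 rises to a double bond and becomes the aldehyde group. C5-C1 rises to a double bond and becomes the vinyl group. C2-C6 drops to a single bond, and C1-C3 drops to a single bond. C3 and C2 both end as carbon atoms with four different neighbours, side by side in the product.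

Three things are open. Where do the atoms stand at the two ends of the stretch in which the bonds change? How high is the top of the path? And do the making of one sigma bond and the breaking of the other go at one pace?

To follow bonds along a path, a measure is needed beside the distances: the charges are IAO charges and the bond orders are of Wiberg's kind, in the IAO basis. The energies need a convention as well: barriers are counted from the minimum at the reactant end of the path; unless something else is named they are given in electronic energy, in the gas phase, at B3LYP-D3(BJ)/def2-SVP.

Look at the reactant end, at the gap between the two chain ends and at the ether bond from the methylene carbon to oxygen. There, 3% into the stretch of the path in which the bonds change, the electronic energy at B3LYP-D3(BJ)/def2-SVP in the gas phase stands at 10.1 kcal/mol above the minimum at the reactant end of the path; C2-C3 is 2.68 Å long (bond order 0.04), O9-C5 is 1.48 Å long (0.87).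

How high does the path go from its starting minimum? The saddle point of the chair gives a barrier of 21.8 kcal/mol in electronic energy above the minimum at the reactant end of the path at B3LYP-D3(BJ)/def2-SVP in the gas phase. A single-point energy on the same geometries yields a barrier of 27.8 kcal/mol in electronic energy above the minimum at the reactant end of the path at ωB97M-V/def2-TZVP//B3LYP-D3(BJ)/def2-SVP in the gas phase.

Where along the way is that top? In the calculation, the transition state comes at 43% of the stretch of the path in which the bonds change.

Now the question of pace, for which the same two bonds are watched over the whole stretch. As for the sequence, along the path C2-C3 lags behind O9-C5.

What remains is the product end. The things to look at there are again the distance between the fluorine-bearing carbon and the methyl-bearing carbon, the distance from the oxygen to the carbon it once held, and the energy against the starting minimum. Computed for that end, 98% into the stretch of the path in which the bonds change, the electronic energy at B3LYP-D3(BJ)/def2-SVP in the gas phase stands at 5.4 kcal/mol below the minimum at the reactant end of the path; C2-C3 is 1.68 Å long (bond order 0.88), O9-C5 is 2.44 Å long (0.03).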